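Student: For the step `O=C1c2c(C(C(=C1C/[CH:10]=[N:8]\c1ccc(cc1)F)O)=O)cccc2.C/[CH:11]=[CH:3]/[N:6]1CCC[C@H]1[C:9]([OH:4])=O>>C(C1=C(O)C(c2ccccc2C1=O)=O)[C@H:10]([C@H:11](C)/[CH:3]=[N+:6]1\CCC[C@H]1[C:9]([O-:4])=O)[NH:8]c1ccc(cc1)F`, how high is the barrier, and how long are the changing bonds at the transition state?

Tutor: On seeing the structures, the forecaster thought that C11 would add to C10 while the acid group would hand H4 to N8 in one transition state. The forecaster reasoned that the imine should be a reasonably good electrophile once protonated. It reasoned that the aryl group on N8 would leave that nitrogen only moderately basic, so the proton should not run far ahead of the new carbon-carbon bond. The forecaster expected the forming C10-C11 bond to be fairly long but well engaged. It expected the H4-O4 bond to be stretched beyond a normal hydroxyl length, with H4 somewhat nearer to O4 or shared. For the height, the forecaster reasoned in two parts. The forecaster thought that the transition state should lie only a little above the separated reactants on electronic energy alone. It reasoned that attractions inside the large assembly would offset much of the intrinsic barrier. It expected an entropy penalty in free energy for bringing two molecules together. The forecaster concluded that the two terms should combine into its barrier.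

Now look at what the drawing itself says. In kind, the step is an addition of a proline enamine to an imine. The substrate has its imine between C10 and N8. The propanal proline enamine has its carbon-carbon double bond between C3 and C11, with N6 on C3 and a carboxylic acid on the pyrrolidine ring. C10-C11 forms, N8-H4 forms and H4-O4 breaks. C3-C11 becomes a single bond, C10-N8 drops to a single bond, and N6-C3 rises to a double bond. The product carries a positive charge on N6 and a negative charge on O4.

Now to the calculation. Energies and coordinates were obtained with OrbMol v2, which is a neural network potential. The zero is the separate molecules, in gas-phase free energy (298 K, 1 atm, low modes treated after Grimme), unless said otherwise. The step you asked about has a 23.8 kcal/mol barrier. The blind guess of 17.0 kcal/mol for the barrier lay 6.8 kcal/mol too low. For the step overall, the calculation reports a reaction energy that comes to 7.4 kcal/mol between the separated, relaxed molecules of both sides. The path was traced from a single starting conformer.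

Now the lengths you asked about. GFN2-xTB yielded the Wiberg bond orders. Take the new carbon-carbon bond. The calculation yields C10-C11 at 2.22 Å at the saddle. The forecast of 2.10 Å for C10-C11 came out 0.12 Å too short. Beside it stands a C10-C11 distance of 1.56 Å at the product end. Around that bond, the computed structure shows a C10-C11 bond order of 0.33 in the transition state, with a C3-C11 bond order of 1.40 and an N6-C3 bond order of 1.39. The imine bond and the carboxyl oxygen carry a C10-N8 bond order of 1.41 and an O4-C9 bond order of 1.42.

That brings us to H4. Its two bonds carry an N8-H4 bond order of 0.79 and an H4-O4 bond order of 0.11. The bond that forms shows N8-H4 measuring 1.05 Å at the transition state and an N8-H4 distance of 1.01 Å at the path's end. The bond that breaks shows H4-O4 measuring 1.00 Å at the path's start and an H4-O4 distance of 1.60 Å at the saddle. The guess of 1.15 Å for H4-O4 ended up 0.45 Å too short. At the saddle, the proton has run further ahead of the new carbon-carbon bond than the forecaster expected. The potential stands in for ωB97M-V/def2-TZVPD. A shift fitted to DFT on steps of this kind lowered the energy of the saddle point by three tenths of a kcal/mol.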